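Question: for the hydrogen shift `Oc1[cH:5][cH:6][cH:8][nH:3]1>>OC1=[C-:5][CH2:6][CH+:8][NH:3]1`, how high is the barrier at the level that gave the geometries, and what do the other levels give on those same geometries?

Answer. Two bonds to hydrogen are at stake. C5-H5 breaks and C6-H5 forms, and H5 thereby passes from one ring carbon to its direct neighbour. The reactant `Oc1[cH:5][cH:6][cH:8][nH:3]1` is a five-membered ring that holds N3, carries a hydroxy group on the carbon between C5 and N3, and is drawn with no formal charges. The product `OC1=[C-:5][CH2:6][CH+:8][NH:3]1` keeps this ring. In it C5 has no hydrogen and is drawn with a negative formal charge, C6 bears two hydrogens, and C8, the carbon between C6 and N3, is drawn with a positive formal charge. In the drawing, the bond from C5 to the carbon with the hydroxy group is double.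

The saddle point and the minima on both sides were optimised at B3LYP-D3(BJ)/def2-SVP in the gas phase; each other level is a single point on these structures. A convention for the energies is needed here: unless something else is named, an energy here is an electronic energy at B3LYP-D3(BJ)/def2-SVP in the gas phase, and a barrier is counted from the minimum at the reactant end of the path.

How high does H5 have to be carried between C5 and C6? For the geometry's own level the calculation finds a barrier in electronic energy above the minimum at the reactant end of the path at B3LYP-D3(BJ)/def2-SVP in the gas phase that comes to 79.9 kcal/mol. Where does the product end lie? The same level yields a reaction energy in electronic energy between the minima at the two ends of the path at B3LYP-D3(BJ)/def2-SVP in the gas phase that comes to 74.5 kcal/mol.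

What does the level of the same name but for the dispersion term give? Its single points return a barrier in electronic energy above the minimum at the reactant end of the path at B3LYP/def2-SVP//B3LYP-D3(BJ)/def2-SVP in the gas phase that comes to 79.9 kcal/mol. As for the shift, set against B3LYP-D3(BJ)/def2-SVP, B3LYP/def2-SVP//B3LYP-D3(BJ)/def2-SVP moves the barrier, counted from the minimum at the reactant end of the path, by 0.0 kcal/mol, which counts as about the same, both in electronic energy in the gas phase. For the two ends of the path this level has a reaction energy in electronic energy between the minima at the two ends of the path at B3LYP/def2-SVP//B3LYP-D3(BJ)/def2-SVP in the gas phase that comes to 74.5 kcal/mol.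

What comes out at the third level? Here the single points lead to a barrier in electronic energy above the minimum at the reactant end of the path at ωB97M-V/def2-TZVP//B3LYP-D3(BJ)/def2-SVP in the gas phase that comes to 78.3 kcal/mol. Between the two ends stands a reaction energy in electronic energy between the minima at the two ends of the path at ωB97M-V/def2-TZVP//B3LYP-D3(BJ)/def2-SVP in the gas phase that comes to 72.4 kcal/mol. As for the shift of the barrier, set against B3LYP-D3(BJ)/def2-SVP, ωB97M-V/def2-TZVP//B3LYP-D3(BJ)/def2-SVP lowers the barrier, counted from the minimum at the reactant end of the path, by 1.5 kcal/mol, both in electronic energy in the gas phase.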